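The reactant `[CH:2]1=[CH:5][CH:3](C2CCC2)[CH:9]=[CH:8]1` is a five-membered carbon ring with two double bonds, C5-C2 and C8-C9, and one saturated carbon, C3. That carbon carries the hydrogen H3 and a cyclobutyl group. Its ring neighbours are C5 on one side and C9 on the other.

In the product `[CH:2]1=[CH:8][CH2:9][C:3](C2CCC2)=[CH:5]1` the hydrogen sits on C9, and the cyclobutyl group stands on a carbon of a double bond. One bond to hydrogen, H3-C3, breaks, and one, H3-C9, forms. Around the ring, C3-C5 rises to a double bond and C5-C2 drops to a single bond; C2-C8 rises to a double bond and C8-C9 drops to a single bond. The labelled reaction is `C1CC([C@@H:3]2[CH:5]=[CH:2][CH:8]=[CH:9]2)C1>>C1CC([C:3]2=[CH:5][CH:2]=[CH:8][CH2:9]2)C1`.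

How high is the barrier for this hydrogen shift, and what does the number depend on? The saddle point and the minima on both sides were optimised at B3LYP-D3(BJ)/def2-SVP; every other level enters as a single point on those structures. A convention comes before any energy: unless something else is named, an energy here is an electronic energy at B3LYP-D3(BJ)/def2-SVP in the gas phase, and a barrier is counted from the reactant at its lowest located minimum.

What does the geometry's own level give? The calculation finds a 24.6 kcal/mol barrier in electronic energy above the reactant at its lowest located minimum at B3LYP-D3(BJ)/def2-SVP in the gas phase.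

What remains when the dispersion term is left out? The hydrogen shift then has a 23.8 kcal/mol barrier in electronic energy above the reactant at its lowest located minimum at B3LYP/def2-SVP//B3LYP-D3(BJ)/def2-SVP in the gas phase.

What does the next hybrid in the same basis set say? For it the result is a 21.8 kcal/mol barrier in electronic energy above the reactant at its lowest located minimum at PBE0-D3(BJ)/def2-SVP//B3LYP-D3(BJ)/def2-SVP in the gas phase.

And the range-separated level, in both basis sets? The saddle point stands at a 24.1 kcal/mol barrier in electronic energy above the reactant at its lowest located minimum at ωB97X-D/def2-SVP//B3LYP-D3(BJ)/def2-SVP in the gas phase. The second of the two yields a 25.5 kcal/mol barrier in electronic energy above the reactant at its lowest located minimum at ωB97X-D/6-311+G(d,p)//B3LYP-D3(BJ)/def2-SVP in the gas phase.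

One level is still open. It puts the step at a 24.4 kcal/mol barrier in electronic energy above the reactant at its lowest located minimum at M06-2X/6-311+G(d,p)//B3LYP-D3(BJ)/def2-SVP in the gas phase.

How does the product lie against the reactant? At the geometry's own level there is a -3.2 kcal/mol reaction energy in electronic energy between the separate, relaxed molecules of the two sides at B3LYP-D3(BJ)/def2-SVP in the gas phase. For comparison, another level has a -2.1 kcal/mol reaction energy in electronic energy between the separate, relaxed molecules of the two sides at M06-2X/6-311+G(d,p)//B3LYP-D3(BJ)/def2-SVP in the gas phase.

Now the shifts, in the same order. At B3LYP-D3(BJ)/def2-SVP, in electronic energy, the D3(BJ) dispersion term moves the barrier, counted from the reactant at its lowest located minimum, by 0.8 kcal/mol, which counts as about the same. In electronic energy in the gas phase, the change from B3LYP-D3(BJ)/def2-SVP to PBE0-D3(BJ)/def2-SVP//B3LYP-D3(BJ)/def2-SVP lowers the barrier, counted from the reactant at its lowest located minimum, by 2.8 kcal/mol. In electronic energy in the gas phase, the change from B3LYP-D3(BJ)/def2-SVP to ωB97X-D/def2-SVP//B3LYP-D3(BJ)/def2-SVP moves the barrier, counted from the reactant at its lowest located minimum, by 0.5 kcal/mol, which counts as about the same. In electronic energy in the gas phase, the change from B3LYP-D3(BJ)/def2-SVP to ωB97X-D/6-311+G(d,p)//B3LYP-D3(BJ)/def2-SVP moves the barrier, counted from the reactant at its lowest located minimum, by 0.9 kcal/mol, which counts as about the same. In electronic energy in the gas phase, the change from B3LYP-D3(BJ)/def2-SVP to M06-2X/6-311+G(d,p)//B3LYP-D3(BJ)/def2-SVP moves the barrier, counted from the reactant at its lowest located minimum, by 0.2 kcal/mol, which counts as about the same.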